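Before any calculation, a forecaster saw the starting molecules, the product, the bonds that change and what was asked. It saw no number from the calculation. The reaction on the page is `O=c1o[cH:7][cH:3][cH:8][cH:1]1.CC(C)(C)[C:9]#[CH:6]>>CC(C)(C)[C:9]1=[CH:6][C@H:1]2C(=O)O[C@@H:7]1[CH:3]=[CH:8]2`.

The step drawn here, read from left to right, is a Diels-Alder reaction of a 2-pyrone with an alkyne.

Partner A is `O=c1[cH:1][cH:8][cH:3][cH:7]o1`, which bears C1, C3, C7 and C8, and partner B is `[CH:6]#[C:9]C(C)(C)C`, which bears C6 and C9. In partner A, C7 carries the ring oxygen and C1 sits beside the carbonyl carbon. In partner B, C9 bears the tert-butyl group and C6 is the end carbon with its hydrogen. Two new bonds form, C1-C6 and C7-C9. On the drawing, C8-C3 rises to a double bond, while C1-C8 and C3-C7 each drop to a single bond and C6-C9 drops from a triple to a double bond.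

The forecaster judged the ring of partner A to be a reluctant diene. It reasoned that an alkyne carrying only an alkyl group would be a poor electronic match for that ring. The forecaster concluded that both points would push the barrier upward. It expected the two new bonds to develop unevenly. The forecaster reasoned that the carbonyl group would draw electron density from C1, which is probably mistaken, since in a 2-pyrone the carbonyl draws mainly from C8 and C7. It thought that the supposed pull on C1 and the tert-butyl group on C9 would both favour earlier, shorter bonding at C1-C6. C7-C9 was expected to trail as the longer of the two. The forecaster pictured both forming bonds at intermediate distances, and it concluded that the transition state would be central.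

How high is the step? What follows is free energy (low modes after Grimme, 1 atm) at PBE0-D3(BJ)/def2-SVP on geometries from B3LYP-D3(BJ)/def2-SVP in the gas phase wherever nothing else is named, with each barrier counted from the complex of the two partners. The barrier in free energy (low modes after Grimme, 1 atm) above the complex of the two partners in the gas phase, always with the saddle point and the minima on both sides as optimised at B3LYP-D3(BJ)/def2-SVP, comes to 29.4 kcal/mol at B3LYP-D3(BJ)/def2-SVP, 28.5 kcal/mol at B3LYP-D3(BJ)/6-31G(d), 29.7 kcal/mol at M06-2X/6-31G(d), 31.1 kcal/mol at M06-2X/def2-TZVP and 26.4 kcal/mol at PBE0-D3(BJ)/def2-SVP. The blind forecast of 30.5 kcal/mol for the barrier in free energy (low modes after Grimme, 1 atm) above the complex of the two partners at PBE0-D3(BJ)/def2-SVP//B3LYP-D3(BJ)/def2-SVP in the gas phase came out 4.1 kcal/mol too high. Beyond the saddle point comes a reaction energy in free energy (low modes after Grimme, 1 atm) between the minima at the two ends of the path at PBE0-D3(BJ)/def2-SVP//B3LYP-D3(BJ)/def2-SVP in the gas phase that comes to -34.2 kcal/mol.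

What do the partners pay to reach the saddle point? The electronic distortion energy of partner A at B3LYP-D3(BJ)/def2-SVP in the gas phase, 19.0 kcal/mol, is larger than that of partner B, 15.5 kcal/mol. Their contact at that point brings an electronic interaction energy of -14.2 kcal/mol between the two distorted partners at the transition state at B3LYP-D3(BJ)/def2-SVP in the gas phase. On the frontier orbitals, the gap from the HOMO of partner A to the LUMO of partner B at B3LYP-D3(BJ)/def2-SVP, 8.1 eV, is larger than the gap from the HOMO of partner B to the LUMO of partner A at B3LYP-D3(BJ)/def2-SVP, 5.4 eV.

Now the two new bonds. The optimised saddle point has C1-C6 at 2.24 Å at the transition state; the forecast of 2.18 Å for C1-C6 came out 0.06 Å too short, which counts as a hit. The same structure has C7-C9 at 2.25 Å. The forecast of 2.42 Å for C7-C9 came out 0.17 Å too long. The path ends with C1-C6 at 1.53 Å at the product end of the path and C7-C9 at 1.53 Å.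

Distances alone give only part of the picture, and bond orders fill in the rest: bond orders are Wiberg bond orders in the IAO basis and charges are IAO charges, at B3LYP-D3(BJ)/def2-SVP. Across the gap between the partners, the saddle point carries C1-C6 with a bond order of 0.33 at the transition state and C7-C9 with a bond order of 0.32. Inside the ring of partner A stand C8-C3 with a bond order of 1.44, C1-C8 with a bond order of 1.40 and C3-C7 with a bond order of 1.39. The alkyne unit has C6-C9 with a bond order of 2.46. Along the path C7-C9 and C1-C6 change together.

How far has the step come at this point? On average the two forming bonds stand at 33% of their change in bond order at the transition state. The blind forecast that the transition state would be central does not hold: the saddle point is early.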